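The labels in this drawing mark the bonds that have to be made and broken: `C1CC1[NH2+:5][BH3-:8].C[C:4](C(F)F)=[O:7]>>C1CC1[NH:5][BH2:8].C[C@@H:4](C(F)F)[OH:7]`. H5-N5 breaks and H5-O7 forms, which carries H5 from the nitrogen to the carbonyl oxygen; B8-H8 breaks and H8-C4 forms, which carries H8 from the boron to the carbonyl carbon. The molecule that gives up both hydrogens is the borane adduct of cyclopropylamine, drawn with a positive charge on N5 and a negative charge on B8. N5 bears the cyclopropyl group, H5, a second hydrogen and B8, while B8 bears H8 and two further hydrogens. The molecule that takes up both hydrogens is a ketone. Its carbonyl carbon C4 bears a methyl group and a difluoromethyl group, and the carbon of that difluoromethyl group carries two fluorines and one hydrogen. C4-O7 drops to a single bond. In the boron product, N5 and B8 are drawn with no charges, N5 with one hydrogen and B8 with two. The other product is a secondary alcohol, in which C4 now bears the former H8 and O7 now bears the former H5.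

41 reactions that we have computed ourselves make up a card (a summary in numbers, counted over reactions of one class) of this reaction's class: each is, as drawn, a transfer of two hydrogens from an amine borane to a carbonyl group; all of them pair ammonia borane with an aldehyde whose formyl group stands on a saturated carbon, or a ketone, or an amine borane with formaldehyde, an aldehyde whose formyl group stands on a saturated carbon, or a ketone; in all they have 8 to 11 non-hydrogen atoms. Energies are electronic energies at ωB97M-V/def2-TZVP//B3LYP-D3(BJ)/def2-SVP in the gas phase; a barrier counts from the separated molecules. The card's median barrier is 3.4 kcal/mol, and eight of ten of its barriers lie between 1.3 kcal/mol and 7.8 kcal/mol. The card's test on itself: each member is left out in turn and given the median of the others; the mean absolute error is 2.3 kcal/mol, and 46% of the estimates lie within two kcal/mol. Made without this reaction, the estimate is 3.6 kcal/mol. 1.5 kcal/mol is the barrier from this reaction's own calculation. Among the card's barriers this one lies inside the span that holds eight of ten. At 2.1 kcal/mol too high, the estimate's miss is about as large as the card's mean error of 2.3 kcal/mol. At the saddle point, the card has H5-O7 between 1.31 Å and 1.44 Å in eight of ten reactions and estimates 1.38 Å; calculated: 1.45 Å; the card has H8-C4 between 1.37 Å and 1.42 Å in eight of ten reactions and estimates 1.40 Å; calculated: 1.40 Å; the card has H5-N5 between 1.11 Å and 1.18 Å in eight of ten reactions and estimates 1.14 Å; calculated: 1.11 Å; the card has B8-H8 between 1.35 Å and 1.38 Å in eight of ten reactions and estimates 1.36 Å; calculated: 1.36 Å.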